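Let us begin with what the drawing gives us. We write one reaction on the board: `C/[CH:9]=[CH:7]/[CH:6]=[CH:1]/C.COC(=O)OC[CH:8]=[O:3]>>COC(=O)OC[C@@H:8]1[C@@H:9](C)[CH:7]=[CH:6][C@@H:1](C)[O:3]1`. The other goes beside it: `C/[CH:9]=[CH:7]/[CH:6]=[CH:1]/C.COCC[CH:8]=[O:3]>>COCC[C@@H:8]1[C@@H:9](C)[CH:7]=[CH:6][C@@H:1](C)[O:3]1`. Both share the diene `C/[CH:9]=[CH:7]/[CH:6]=[CH:1]/C`, with a methyl group on C9 and a methyl group on C1, and a hydrogen on each of the inner carbons C7 and C6. Each aldehyde brings its carbonyl, C8 and O3. Two bonds form, C9-C8 and C1-O3, so a ring of six atoms closes. C8-O3 drops to a single bond, C9-C7 drops to a single bond, C6-C1 drops to a single bond, and C7-C6 rises to a double bond.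

The two members differ in one group. C8 bears a methylene in each aldehyde, and that methylene is where we look. In `COC(=O)OC[CH:8]=[O:3]` it carries the oxygen of the methoxycarbonyloxy group. In `COCC[CH:8]=[O:3]` it carries a second methylene, and the ether oxygen sits on that one. The change stands next to C8, a carbon that gains a bond, and the atoms that gain bonds are the same in both members.

What would one say from these structures alone? The forecaster reasoned that the two alkyl ends would make the diene electron-rich. It reasoned that the rate would then hang mainly on how electron-poor C8 would be. The forecaster expected the oxygen of the methoxycarbonyloxy group to pull density inductively from the methylene and from C8, which would lower the acceptor orbital of the carbonyl. The forecaster expected the pull of the ether oxygen to be diluted by the extra carbon, so that the methoxymethyl chain would act like an alkyl group. The forecaster concluded that the methoxycarbonyloxy member would have the lower barrier, and it expected a clear gap between the two.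

What follows is electronic energy at ωB97M-V/def2-TZVP on geometries from B3LYP-D3(BJ)/def2-SVP in the gas phase, with each barrier counted from the separated molecules, wherever nothing else is named. The blind forecast that the methoxycarbonyloxy member would have the lower barrier holds: the barrier in electronic energy above the separated molecules at ωB97M-V/def2-TZVP//B3LYP-D3(BJ)/def2-SVP in the gas phase for the methoxycarbonyloxy member, 21.9 kcal/mol, is lower than that for the methoxymethyl member, 26.9 kcal/mol. As for the size of the separation, the blind forecast of 1.5 kcal/mol for the gap by which the methoxycarbonyloxy member would lie below the other, both barriers taken in electronic energy above the separated molecules at ωB97M-V/def2-TZVP//B3LYP-D3(BJ)/def2-SVP in the gas phase, came out 3.5 kcal/mol too small. For the one change we made, the barrier in electronic energy above the separated molecules at ωB97M-V/def2-TZVP//B3LYP-D3(BJ)/def2-SVP in the gas phase of the methoxycarbonyloxy member lies 5.0 kcal/mol below that of the methoxymethyl member.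

Now we turn to the two saddle points, each with the reacting atoms in a ring of six atoms, exo in both members. The varied group stands beside C8. The bond to ask about next is C9-C8. In the methoxymethyl member the optimised structure has lengths of 2.09 Å for C9-C8 and 2.01 Å for C1-O3 at the transition state of the methoxymethyl member. For the methoxycarbonyloxy member we write down lengths of 2.05 Å for C9-C8 and 2.04 Å for C1-O3 at the transition state of the methoxycarbonyloxy member. Setting the carbon-carbon distances side by side, C9-C8 at the transition state of the methoxymethyl member, 2.09 Å, is longer than that bond at the transition state of the methoxycarbonyloxy member, 2.05 Å.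

Next we want to know how far the bonds have come, and we need our yardstick: the bond orders are of Wiberg's kind, in the IAO basis, at B3LYP-D3(BJ)/def2-SVP. The two members are about the same in the C1-O3 distance, the mean share of their change in bond order that the two forming bonds have made and the synchronicity, all at the transition state. Along the path, the transition state is central in both members.

Where does the step end? We draw the product `COC(=O)OC[C@H]1O[C@H](C)C=C[C@@H]1C` beside `COCC[C@H]1O[C@H](C)C=C[C@@H]1C`. The reaction energy in electronic energy between the separate, relaxed molecules of the two sides at ωB97M-V/def2-TZVP//B3LYP-D3(BJ)/def2-SVP in the gas phase for the methoxymethyl member, -27.0 kcal/mol, is higher than that for the methoxycarbonyloxy member, -28.5 kcal/mol. Last on the board, the barrier in electronic energy above the separated molecules at B3LYP-D3(BJ)/def2-SVP in the gas phase for the methoxymethyl member, 21.9 kcal/mol, is higher than that for the methoxycarbonyloxy member, 15.3 kcal/mol.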